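`CC/[CH:2]=[N+:7](/C)[O-:5].CC(=O)[C:6](C)=[CH2:9]`

Let us begin with what the drawing gives us. One molecule has a carbon-nitrogen double bond: C2 carries an ethyl group and a hydrogen, N7 carries a methyl group and a formal positive charge, and O5, on N7, carries the formal negative charge. The other molecule has a carbon-carbon double bond: C9 is a bare methylene end, and C6 carries a methyl group and an acetyl group.

Here is the step as drawn: `CC/[CH:2]=[N+:7](/C)[O-:5].CC(=O)[C:6](C)=[CH2:9]>>CC[C@H:2]1[N:7](C)[O:5][C@:6](C)(C(C)=O)[CH2:9]1`. As drawn, from left to right, this step is a 1,3-dipolar cycloaddition of a nitrone to an alkene. C2-C9 forms, O5-C6 forms, and a five-membered ring closes. C2-N7 drops to a single bond, and C9-C6 drops to a single bond.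

We have one set of geometries to work with: the saddle point, which is endo and has the acetyl carbonyl group s-cis to the reacting C9-C6 double bond, and the minima on both sides were all optimised at B3LYP-D3(BJ)/def2-SVP. How high is the barrier on these structures? What is the reaction energy? And how far do those numbers differ from level to level?

Unless something else is named, an energy here is an electronic energy at B3LYP-D3(BJ)/def2-SVP in the gas phase and a barrier is counted from the separated molecules. The step has a 1.9 kcal/mol barrier in electronic energy above the separated molecules at B3LYP-D3(BJ)/def2-SVP in the gas phase. Its two sides are linked by a reaction energy of -28.7 kcal/mol in electronic energy between the separate, relaxed molecules of the two sides at B3LYP-D3(BJ)/def2-SVP in the gas phase.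

Now we keep the geometries and take one basis set after another, with a single point at B3LYP-D3(BJ)/6-31G(d). This single point yields a 2.2 kcal/mol barrier in electronic energy above the separated molecules at B3LYP-D3(BJ)/6-31G(d)//B3LYP-D3(BJ)/def2-SVP in the gas phase. With B3LYP-D3(BJ)/def2-SVP as the reference, B3LYP-D3(BJ)/6-31G(d)//B3LYP-D3(BJ)/def2-SVP moves the barrier, counted from the separated molecules, by no more than 0.3 kcal/mol, in electronic energy in the gas phase: the two values count as about the same. For the two sides of the step we now write a reaction energy of -30.0 kcal/mol in electronic energy between the separate, relaxed molecules of the two sides at B3LYP-D3(BJ)/6-31G(d)//B3LYP-D3(BJ)/def2-SVP in the gas phase.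

Next comes a different name on the board, ωB97X-D/6-311+G(d,p), again as a single point on the same structures. Here the step carries an 8.0 kcal/mol barrier in electronic energy above the separated molecules at ωB97X-D/6-311+G(d,p)//B3LYP-D3(BJ)/def2-SVP in the gas phase. With B3LYP-D3(BJ)/def2-SVP as the reference, ωB97X-D/6-311+G(d,p)//B3LYP-D3(BJ)/def2-SVP gives a barrier, counted from the separated molecules, that is 6.1 kcal/mol higher, in electronic energy in the gas phase. The two sides now stand at a reaction energy of -30.9 kcal/mol in electronic energy between the separate, relaxed molecules of the two sides at ωB97X-D/6-311+G(d,p)//B3LYP-D3(BJ)/def2-SVP in the gas phase.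

A second starting point for the count remains, and we return to the level of the geometries for it. From that point the step has a 12.9 kcal/mol barrier in electronic energy above the complex of the two partners at B3LYP-D3(BJ)/def2-SVP in the gas phase. Counted from the complex of the two partners the barrier in electronic energy at B3LYP-D3(BJ)/def2-SVP in the gas phase is 11.0 kcal/mol higher than counted from the separated molecules. One caution: in a basis of this size each partner borrows the other's basis functions once the two are close, which lowers the complex and the transition state by a few kcal/mol against the separated molecules (basis-set superposition).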